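Three bonds are at stake in `Clc1ccc([C:3]#[CH:8])cc1.C1CO[BH:9]O1>>Clc1ccc(/[CH:3]=[CH:8]/[B:9]2OCCO2)cc1`: C8-B9 and C3-H9 form, and B9-H9 breaks. The step drawn here, read from left to right, is a hydroboration of an alkyne by a free monomeric borane, boron and hydrogen adding to one side over four centres. Partner A is `[CH:8]#[C:3]c1ccc(Cl)cc1`, which bears C3 and C8, and partner B is `[BH:9]1OCCO1`, which bears H9 and B9.

Let us read the drawing slowly before we ask anything of it. The chlorophenyl group is bonded to C3, and C8 carries one hydrogen of its own. Partner B is a five-membered ring with two oxygens in it. Both of those oxygens are bonded to B9, which also holds H9. For what comes next, by bond order is meant the Wiberg bond order in the IAO basis, by charge the IAO charge, at B3LYP-D3(BJ)/def2-SVP.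

So we have a few questions for the board. Do the bonds change in one stage or in several? What does the geometry look like at the saddle point, and how far has each bond come there? Which partner gives electrons? What does it cost to bend each partner into shape?

We take the shape of the path at once: along the path the bonds change in one stage. Now the geometry. The optimised structure has lengths of 1.76 Å for C8-B9 and 1.70 Å for C3-H9 and 1.27 Å for B9-H9 at the transition state. For comparison, the breaking bond sets out with B9-H9 at 1.20 Å at the reactant end of the path. The two new bonds arrive at C8-B9 at 1.54 Å at the product end of the path and C3-H9 at 1.10 Å.

Which of the two new bonds has come further? At the transition state, C8-B9 is further along than C3-H9. In bond orders, the bond order of C8-B9 at the transition state, 0.53, is larger than that of C3-H9, 0.16. On the scale from start to finish, C8-B9 has covered 52% of the way to its product bond order at the transition state, and C3-H9 has covered 17% of the way to its product bond order. And the bond that breaks? B9-H9 has covered 31% of the way to its product bond order, and at the transition state, B9-H9 is less advanced than C8-B9. What about the triple bond of the alkyne, drawn double in the product? Here the optimised structure has a bond order of 2.16 for C8-C3 at the transition state. Where does all this place the saddle point between the two ends? On average the three forming and breaking bonds stand at 33% of their change in bond order, and the transition state is early.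

Now the direction of electron flow. Partner A has given up 0.22 e of charge at the transition state, and partner B has taken up 0.22 e of charge at the transition state. The frontier orbitals offer a second view of the two partners: the gap from the HOMO of partner B to the LUMO of partner A at B3LYP-D3(BJ)/def2-SVP, 6.4 eV, is smaller than the gap from the HOMO of partner A to the LUMO of partner B at B3LYP-D3(BJ)/def2-SVP, 7.4 eV.

Energies come in at this point. The setting, unless another is named: free energy (low modes after Grimme, 1 atm), ωB97M-V/def2-TZVP//B3LYP-D3(BJ)/def2-SVP, the gas phase, with a barrier measured from the complex of the two partners. What does the bending cost? The electronic distortion energy of partner A at B3LYP-D3(BJ)/def2-SVP in the gas phase, 9.8 kcal/mol, is smaller than that of partner B, 27.0 kcal/mol. Once both partners are bent, they meet with an electronic interaction energy of -3.9 kcal/mol between the two distorted partners at the transition state at B3LYP-D3(BJ)/def2-SVP in the gas phase. The balance is then plain: the 9.8 kcal/mol of electronic energy to distort partner A, the 27.0 kcal/mol of electronic energy to distort partner B and the electronic interaction energy of -3.9 kcal/mol between them add up to the barrier of 32.9 kcal/mol in electronic energy above the separated molecules at B3LYP-D3(BJ)/def2-SVP in the gas phase.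

How high is the climb on the scale we set out for the step? The calculation gives a barrier of 41.0 kcal/mol in free energy (low modes after Grimme, 1 atm) above the complex of the two partners at ωB97M-V/def2-TZVP//B3LYP-D3(BJ)/def2-SVP in the gas phase. And where does the step end? It closes with a -40.8 kcal/mol reaction energy in free energy (low modes after Grimme, 1 atm) between the minima at the two ends of the path at ωB97M-V/def2-TZVP//B3LYP-D3(BJ)/def2-SVP in the gas phase.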